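Student: If I swap the ethyl group on this ring ether for a hydroxymethyl group, what happens to the ring-opening step?

Tutor: Begin with the drawings. The ethyl member is `CC[C@@H:1]1[O:6][CH2:3][CH2:4][CH2:2]1`, a ring of five atoms holding one oxygen, and the hydroxymethyl member is `OC[C@@H:1]1[O:6][CH2:3][CH2:4][CH2:2]1`. The varied group sits on C1, and C1 is bonded to O6 and to C2. In both drawings C1-C2 breaks, C3-O6 breaks, C4-H4 breaks and C3-H4 forms, giving an aldehyde and propene; for the ethyl member the whole step is `CC[C@@H:1]1[O:6][CH2:3][CH2:4][CH2:2]1>>CC[CH:1]=[O:6].[CH3:3][CH:4]=[CH2:2]`. The group therefore stands directly on an atom that gives up one ring bond and keeps its bond to O6. Only the outer atom of the group is changed, a methyl carbon for a hydroxyl oxygen, two bonds away from C1.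

What is open? How high is each barrier? How long are the two breaking ring bonds at each saddle point? What charge sits on C1 and O6 there? Where does each step come out in energy?

A word on conventions before any energy: energies are given in electronic energy at ωB97X-D3/def2-TZVP in the gas phase, unless something else is named, and a barrier is counted from the reactant as the data set optimised it. The energies at ωB97X-D3/def2-TZVP are those of the data set of Grambow, Pattanaik and Green; the set checked for each saddle point that the motion of the imaginary mode fits the bonds that change and reports no path followed down from any of them; bond orders, charges and any energy named at B3LYP-D3(BJ)/def2-SVP are ours, on the data set's geometries. On the barriers, from the hydroxymethyl member to the ethyl member the barrier in electronic energy at ωB97X-D3/def2-TZVP in the gas phase (above the reactant as the data set optimised it) goes up by 1.5 kcal/mol, from 92.7 kcal/mol to 94.2 kcal/mol.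

Now the saddle points, where the reacting atoms form a ring of six atoms. For what comes next, charges are IAO charges and bond orders are Wiberg bond orders in the IAO basis, at B3LYP-D3(BJ)/def2-SVP on the data set's geometries. The group stands on C1. The bond to ask about next is C1-C2: C1-C2 at the transition state of the ethyl member, 1.78 Å, is longer than that bond at the transition state of the hydroxymethyl member, 1.72 Å. The other ring bond that breaks is held by O6, the neighbour of C1: C3-O6 at the transition state of the hydroxymethyl member, 2.31 Å, is longer than that bond at the transition state of the ethyl member, 2.27 Å.

How do these two bonds stand against each other inside each member? For the ethyl group, at the transition state of the ethyl member, C1-C2 is less advanced than C3-O6, and at the transition state of the ethyl member, C4-H4 is further along than C1-C2. For the hydroxymethyl group, at the transition state of the hydroxymethyl member, C1-C2 is less advanced than C3-O6, and at the transition state of the hydroxymethyl member, C1-C2 is less advanced than C4-H4. Set against the hydrogen that changes carbon, at the transition state of the ethyl member, C3-O6 is further along than C3-H4, and C3-O6 is further along than C3-H4 at the transition state of the hydroxymethyl member.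

Next come the charges on the two atoms that become the carbonyl group. On the carbon, the charge on C1 at the transition state of the hydroxymethyl member, 0.14 e, is more negative than that at the transition state of the ethyl member, 0.17 e. On the oxygen, the charge on O6 at the transition state of the hydroxymethyl member, -0.62 e, is more negative than that at the transition state of the ethyl member, -0.59 e.

What about the rest of the reacting ring, the part away from the group? There the two members are about the same in the C3-H4 distance, the C4-H4 distance, the charge on H4, the charge on C4, the charge on C2 and the charge on C3, all at the transition state. On the position of the saddle point, the transition state is central in both members.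

That leaves the product side, aldehyde and propene optimised in one structure: the reaction energy in electronic energy at ωB97X-D3/def2-TZVP in the gas phase (between the two sides as the data set optimised them) for the ethyl member, 21.3 kcal/mol, is lower than that for the hydroxymethyl member, 25.2 kcal/mol.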